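The forecaster could see the drawn structures, the list of bonds that change, the level of theory and the medium; it could see no energy, no length and no bond order from the calculation. The reactant is `NC(N)=CNC=O`, an open chain, written with labels as `N[C:5](N)=[CH:6][NH:9][CH:7]=[O:2]`. C5 carries two amino groups and is doubly bonded to C6. C6 is joined through the nitrogen N9 to the formyl carbon C7, and C7 is doubly bonded to O2. The product is `N[C:5]1(N)[O:2][CH:7]2[NH:9][CH:6]21`. In it C7-C6 forms and C5-O2 forms, so two rings close in the same step. One ring holds the four atoms C5, C6, C7 and O2. The other holds the three atoms C6, C7 and N9, and the two rings share the edge between C6 and C7. As drawn, C5-C6 drops to a single bond and C7-O2 drops to a single bond.

The forecaster reasoned that two double bonds joined side by side in this manner should react reluctantly. It reasoned that two small fused rings would leave the product high in energy, so that the step should be strongly uphill. The forecaster thought that the two amino groups on C5 would push electron density onto C6, and that C7 would be the carbon to accept it. The carbon-carbon bond was therefore expected to be the more advanced of the two new bonds at the saddle point. Positive charge on C5 was expected to spread over both amino groups, while O2 was expected to be only beginning to reach toward C5, so that the carbon-oxygen contact should be the longer one. The forecaster argued that this separation of charge would ease the barrier somewhat. It reasoned that the cost of the fused rings and the loss of conjugation in the chain should outweigh that relief. The forecaster concluded that a product lying so high should give a saddle point that looks like the product.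

The geometry comes first. At the saddle point the reacting atoms form a ring of four atoms. The optimised structure there has a C7-C6 distance of 1.49 Å at the transition state, to be set beside a C7-C6 distance of 1.47 Å at the product end of the path. The blind forecast of 2.00 Å for C7-C6 at the transition state came out 0.51 Å too long. The second new contact links the carbon that bears the amino groups to the oxygen of the formyl group. For this contact the calculation finds a C5-O2 distance of 2.04 Å, and the closed ring has a C5-O2 distance of 1.56 Å at the product end of the path. On this second length, the blind forecast of 2.30 Å for C5-O2 at the transition state came out 0.26 Å too long.

Lengths say where the atoms stand; bond orders say how much bonding has been exchanged. For what comes next, the charges are IAO charges and the bond orders are of Wiberg's kind, in the IAO basis, at B3LYP-D3(BJ)/def2-SVP. In these terms the bond order of C7-C6 at the transition state, 0.92, is larger than that of C5-O2, 0.33. Counted as progress, C7-C6 has made 95% of its change in bond order at the transition state, whereas C5-O2 has made 42% of its change in bond order. On average the two forming bonds stand at 68% of their change in bond order. Concerning the place of the saddle point on the path, the blind forecast that the transition state would be late holds: the saddle point is late.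

The remaining question is how high the saddle point lies. For the energies, the level is ωB97M-V/def2-TZVP//B3LYP-D3(BJ)/def2-SVP in the gas phase and the energies are given in electronic energy, unless something else is named; a barrier is counted from the minimum at the reactant end of the path. The two ends of the path are separated by a 44.5 kcal/mol reaction energy in electronic energy between the minima at the two ends of the path at ωB97M-V/def2-TZVP//B3LYP-D3(BJ)/def2-SVP in the gas phase. The climb from the open chain to the saddle point comes out as a barrier of 52.4 kcal/mol in electronic energy above the minimum at the reactant end of the path at ωB97M-V/def2-TZVP//B3LYP-D3(BJ)/def2-SVP in the gas phase. The blind forecast of 40.0 kcal/mol for the barrier in electronic energy above the minimum at the reactant end of the path at ωB97M-V/def2-TZVP//B3LYP-D3(BJ)/def2-SVP in the gas phase came out 12.4 kcal/mol too low.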